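The sultine `O=[S@:9]1[CH2:5][C:7](c2cccc(Cl)c2)=[CH:8][CH2:2][O:6]1` is a six-membered ring in which the sulfinyl sulfur S9 carries an exocyclic oxygen and is bonded to the ring oxygen O6 and to the methylene carbon C5. C5 is attached to C7, which bears the chlorophenyl group and is double-bonded to C8. C8 leads to the second methylene carbon C2, which is bonded to O6. The step as drawn is `O=[S@:9]1[CH2:5][C:7](c2cccc(Cl)c2)=[CH:8][CH2:2][O:6]1>>O=[S:9]=[O:6].Clc1cccc([C:7](=[CH2:5])[CH:8]=[CH2:2])c1`.

The step drawn here, read from left to right, is a retro-hetero-Diels-Alder loss of sulfur dioxide from a sultine to a diene.

C5-S9 and C2-O6 break. C5-C7 and C8-C2 each rise to a double bond, C7-C8 drops to a single bond, and O6-S9 rises to a double bond. The transition state is endo, with the reacting atoms in a ring of six atoms.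

The forecaster reasoned that both breaking bonds were weak and polarized. Conjugation of the forming diene with the chloroaryl ring was thought to stabilize the product. The forecaster judged that the meta chlorine would have a small electronic effect. Loss of a molecule as stable as sulfur dioxide should not be very costly. The forecaster expected an uphill reaction in electronic energy, since two sigma bonds would give way to two pi bonds and a sulfur-oxygen pi bond.

The level is ωB97M-V/def2-TZVP//B3LYP-D3(BJ)/def2-SVP in the gas phase and the energies are given in electronic energy, unless something else is named; a barrier is counted from the reactant at its lowest located minimum. The climb to the saddle point comes out as a 23.4 kcal/mol barrier in electronic energy above the reactant at its lowest located minimum at ωB97M-V/def2-TZVP//B3LYP-D3(BJ)/def2-SVP in the gas phase. The blind forecast of 24.0 kcal/mol for the barrier in electronic energy above the reactant at its lowest located minimum at ωB97M-V/def2-TZVP//B3LYP-D3(BJ)/def2-SVP in the gas phase came out 0.6 kcal/mol too high, which counts as a hit.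

Moving on from the bare number, the first entry is a 21.7 kcal/mol barrier in electronic energy with zero-point energy above the reactant at its lowest located minimum at ωB97M-V/def2-TZVP//B3LYP-D3(BJ)/def2-SVP in the gas phase. Then comes a 21.8 kcal/mol barrier in enthalpy above the reactant at its lowest located minimum at ωB97M-V/def2-TZVP//B3LYP-D3(BJ)/def2-SVP in the gas phase. The next entry is a 22.0 kcal/mol barrier in free energy (harmonic, 1 atm) above the reactant at its lowest located minimum at ωB97M-V/def2-TZVP//B3LYP-D3(BJ)/def2-SVP in the gas phase. Treating the low modes after Grimme gives a 21.7 kcal/mol barrier in free energy (low modes after Grimme, 1 atm) above the reactant at its lowest located minimum at ωB97M-V/def2-TZVP//B3LYP-D3(BJ)/def2-SVP in the gas phase. The standard state names the reference to which a free energy is tied, and for a dissolved species that reference is a fixed concentration in place of a fixed pressure. On that footing the calculation has a 22.0 kcal/mol barrier in free energy (harmonic, 1 M) above the reactant at its lowest located minimum at ωB97M-V/def2-TZVP//B3LYP-D3(BJ)/def2-SVP in the gas phase, beside a 21.7 kcal/mol barrier in free energy (low modes after Grimme, 1 M) above the reactant at its lowest located minimum at ωB97M-V/def2-TZVP//B3LYP-D3(BJ)/def2-SVP in the gas phase. On the functional of the geometries, going from electronic energy to electronic energy with zero-point energy at B3LYP-D3(BJ)/def2-SVP in the gas phase lowers the barrier, counted from the reactant at its lowest located minimum, by 1.7 kcal/mol. Likewise, going from electronic energy to free energy (low modes after Grimme, 1 M) at B3LYP-D3(BJ)/def2-SVP in the gas phase lowers the barrier, counted from the reactant at its lowest located minimum, by 1.7 kcal/mol.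

The geometries can stay fixed while the level of the single-point energy changes. Keeping the structures of the saddle point and of the minima on both sides as B3LYP-D3(BJ)/def2-SVP gave them, the barrier in electronic energy above the reactant at its lowest located minimum in the gas phase is 19.0 kcal/mol at B3LYP-D3(BJ)/def2-SVP, 24.1 kcal/mol at M06-2X/def2-TZVP, 24.2 kcal/mol at ωB97X-D/6-311+G(d,p), 27.1 kcal/mol at ωB97X-D/def2-SVP and 23.4 kcal/mol at ωB97M-V/def2-TZVP. Set against the geometry's own level, going from B3LYP-D3(BJ)/def2-SVP to M06-2X/def2-TZVP//B3LYP-D3(BJ)/def2-SVP, in electronic energy in the gas phase, raises the barrier, counted from the reactant at its lowest located minimum, by 5.1 kcal/mol. In the same way, going from B3LYP-D3(BJ)/def2-SVP to ωB97X-D/6-311+G(d,p)//B3LYP-D3(BJ)/def2-SVP, in electronic energy in the gas phase, raises the barrier, counted from the reactant at its lowest located minimum, by 5.2 kcal/mol. Going from B3LYP-D3(BJ)/def2-SVP to ωB97X-D/def2-SVP//B3LYP-D3(BJ)/def2-SVP, in electronic energy in the gas phase, raises the barrier, counted from the reactant at its lowest located minimum, by 8.1 kcal/mol.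

The path ends with a reaction energy in electronic energy between the minima at the two ends of the path at ωB97M-V/def2-TZVP//B3LYP-D3(BJ)/def2-SVP in the gas phase that comes to 8.2 kcal/mol. The geometry's own level gives a reaction energy in electronic energy between the minima at the two ends of the path at B3LYP-D3(BJ)/def2-SVP in the gas phase that comes to 9.6 kcal/mol. Separating the products yields a reaction energy in electronic energy between the separate, relaxed molecules of the two sides at ωB97M-V/def2-TZVP//B3LYP-D3(BJ)/def2-SVP in the gas phase that comes to 10.0 kcal/mol. The blind forecast of 8.0 kcal/mol for the reaction energy in electronic energy between the separate, relaxed molecules of the two sides at ωB97M-V/def2-TZVP//B3LYP-D3(BJ)/def2-SVP in the gas phase came out 2.0 kcal/mol too low, which counts as a hit.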